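At the reactant end of the path each atom is still bonded as drawn on the left of the reaction. The step as drawn is `C[Si:2]Cl.CCC[SiH:4](C)C>>CCC[Si:4](C)(C)[Si@@H:2](C)Cl`. As drawn, from left to right, this step is an insertion of a silylene into the Si-H bond of a hydrosilane. The silylene in this step bears a chlorine atom on its silicon.

Take the molecules one at a time. In `C[Si:2]Cl`, Si2 carries two groups, a methyl group and a chlorine atom. In `CCC[SiH:4](C)C`, Si4 carries four: a propyl group, two methyl groups and H4. On the right of the reaction, in `CCC[Si:4](C)(C)[Si@@H:2](C)Cl`, Si2 carries four: its methyl group, its chlorine atom, the former H4 and Si4. Si4 keeps its propyl group and its two methyl groups, and has Si2 in the place of H4. The two silicon atoms are directly bonded on the right, a link that neither molecule has on the left. Reading the two sides against each other, Si2-Si4 forms, Si2-H4 forms and Si4-H4 breaks. H4 is the atom that changes partners, and Si2 is the atom that gains both new bonds.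

These three bonds are the ones to follow from here. For the energies, unless something else is named, an energy here is an electronic energy at B3LYP-D3(BJ)/def2-SVP in the gas phase and a barrier is counted from the complex of the two partners. For the bonds, by bond order is meant the Wiberg bond order in the IAO basis. Along the path the bonds change in one stage.

Si2 is the atom to watch on the climb. How do its contacts to Si4 and H4 stand at a point on the way up, and how much of Si4-H4 remains there? 51% into the stretch of the path in which the bonds change, the electronic energy at B3LYP-D3(BJ)/def2-SVP in the gas phase stands at 9.8 kcal/mol above the complex of the two partners; Si2-Si4 is 2.51 Å long (bond order 0.44), Si2-H4 is 1.73 Å long (0.48), Si4-H4 is 1.64 Å long (0.46).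

Where does the transition state lie on this stretch? The transition state is reached at 66% of the stretch of the path in which the bonds change.

How high is that transition state? The calculation finds an 11.6 kcal/mol barrier above the complex of the two partners, in electronic energy at B3LYP-D3(BJ)/def2-SVP in the gas phase. Beside it stands a 9.2 kcal/mol barrier above the complex of the two partners, in electronic energy at ωB97M-V/def2-TZVP//B3LYP-D3(BJ)/def2-SVP in the gas phase.

How far have the bond changes come there, taken over Si2-Si4, Si2-H4 and Si4-H4? Judged by how far the bond changes have come at the transition state, 59% on average (under 40% early, over 60% late), the transition state is central; the per cent of the stretch says where it lies on the way, which is another measure.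

Beyond the transition state, what is left of Si4-H4, and how do Si2-Si4 and Si2-H4 stand? 74% into the stretch of the path in which the bonds change, the electronic energy at B3LYP-D3(BJ)/def2-SVP in the gas phase stands at 10.8 kcal/mol above the complex of the two partners; Si2-Si4 is 2.39 Å long (bond order 0.71), Si2-H4 is 1.60 Å long (0.74), Si4-H4 is 1.97 Å long (0.19). From the point at 74% of that stretch the energy has 45.4 kcal/mol yet to fall to the minimum at the product end of the path. The calculation gives a -34.6 kcal/mol reaction energy between the minima at the two ends of the path, in electronic energy at B3LYP-D3(BJ)/def2-SVP in the gas phase.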